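Which groups sit at the two carbons that must meet? The reaction as drawn is `O=C(C(F)(F)F)/[CH:1]=[CH:9]/[CH:4]=[CH:7]\[CH:6]=[C:8]=[O:3]>>O=C(C(F)(F)F)[C@H:1]1[C:8](=[O:3])[CH:6]=[CH:7][CH:4]=[CH:9]1`.

What kind of step is this? The step drawn here, read from left to right, is a six-electron ring closure of a dienylketene to a cyclohexa-2,4-dienone.

What stands at each reacting atom? C8 is the ketene carbon: it carries O3 by a double bond and C6 by another, and it bears no hydrogen. C1, at the other end of the chain, is an alkene carbon with one hydrogen and a trifluoroacetyl group. Between them lie C6, C7, C4 and C9, each with one hydrogen. C7-C4 is a double bond drawn cis, and C9-C1 is a double bond drawn trans.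

Which bonds change? C8-C1 forms. C8-C6, C7-C4 and C9-C1 each drop to a single bond, while C6-C7 and C4-C9 each rise to a double bond.

What is new in the product? A ring of six carbon atoms, closed by C8-C1. C8 is now a ring ketone carbon bearing O3, and C1 is a ring stereocentre bearing one hydrogen and the trifluoroacetyl group.

On geometries from B3LYP-D3(BJ)/def2-SVP throughout: electronic energies in the gas phase, with barriers from the minimum at the reactant end of the path. At B3LYP-D3(BJ)/def2-SVP this step's barrier is 6.0 kcal/mol, at B3LYP-D3(BJ)/def2-TZVP 7.5 kcal/mol: a move by +1.5 kcal/mol. Its class, 62 steps computed alike, has a median of +1.0 kcal/mol for that change, with eight of ten from +0.8 kcal/mol to +1.2 kcal/mol: this step lies over the upper end of that span. In eight of ten or more of these steps the class's median, added to the barrier at B3LYP-D3(BJ)/def2-SVP, gave the barrier at B3LYP-D3(BJ)/def2-TZVP to within 0.2 kcal/mol: on a next step of the class computed alike allow for that much. With nothing added this step's barriers at B3LYP-D3(BJ)/def2-SVP and at B3LYP-D3(BJ)/def2-TZVP lie 1.5 kcal/mol apart; once the median is added the distance is 0.5 kcal/mol (the sum: 7.0 kcal/mol): outside the allowance. This step belongs to the 62 steps counted.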